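Notes to self, reading this one from the drawing: `COc1ccc([C:8]2=[CH:5][C:4](=O)[C@@H:3]2OC)cc1>>COc1ccc(/[C:8]([CH:5]=[C:4]=O)=[CH:3]\OC)cc1`. The left side is a four-membered ring that holds a carbonyl group, a ring double bond and one saturated carbon. C3 is that saturated carbon: it carries a methoxy group and one hydrogen, and it is bonded to the carbonyl carbon C4. C8 carries the methoxyphenyl group and is bonded to C3. C5 carries one hydrogen and sits between C8 and C4.

Now the right side, atom by atom. C4-C3 breaks, and the ring is gone. C4-C5 rises to a double bond. C8-C3 rises to a double bond. C5-C8 drops to a single bond. The methoxyphenyl group stays on C8, and the methoxy group and its hydrogen neighbour stay on C3.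

The step drawn here, read from left to right, is an electrocyclic ring opening of a cyclobutenone to a vinylketene.

The minima on both sides and the saddle point between them were optimised at B3LYP-D3(BJ)/def2-SVP in gas phase, and every other level in these notes is a single point on those geometries. Open questions: how high is the saddle point over the ring at that level, how far does the number differ at the other levels, and where does the right side lie against the left?

One convention ahead of any energy: barriers are counted from the reactant at its lowest located minimum; unless something else is named they are given in electronic energy, in the gas phase, at B3LYP-D3(BJ)/def2-SVP.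

The shifts come ahead of the barriers. With the basis set kept and the functional changed, going from B3LYP-D3(BJ)/def2-SVP to B3LYP/def2-SVP//B3LYP-D3(BJ)/def2-SVP, in electronic energy in the gas phase, moves the barrier, counted from the reactant at its lowest located minimum, by 0.2 kcal/mol, which counts as about the same. With the functional kept and the basis set changed, going from B3LYP-D3(BJ)/def2-SVP to B3LYP-D3(BJ)/6-31G(d)//B3LYP-D3(BJ)/def2-SVP, in electronic energy in the gas phase, moves the barrier, counted from the reactant at its lowest located minimum, by 0.6 kcal/mol, which counts as about the same. With both changed at once, going from B3LYP-D3(BJ)/def2-SVP to ωB97X-D/6-311+G(d,p)//B3LYP-D3(BJ)/def2-SVP, in electronic energy in the gas phase, raises the barrier, counted from the reactant at its lowest located minimum, by 4.3 kcal/mol.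

For the barriers themselves, in that same sequence, on the geometries optimised at B3LYP-D3(BJ)/def2-SVP, the saddle point's and those of the minima on both sides, the barrier in electronic energy above the reactant at its lowest located minimum in the gas phase comes to 22.5 kcal/mol at B3LYP-D3(BJ)/def2-SVP, 22.6 kcal/mol at B3LYP/def2-SVP, 23.1 kcal/mol at B3LYP-D3(BJ)/6-31G(d) and 26.7 kcal/mol at ωB97X-D/6-311+G(d,p).

And the right side against the left? The step carries a reaction energy in electronic energy between the separate, relaxed molecules of the two sides at B3LYP-D3(BJ)/def2-SVP in the gas phase that comes to 1.4 kcal/mol. Next comes a reaction energy in electronic energy between the separate, relaxed molecules of the two sides at B3LYP/def2-SVP//B3LYP-D3(BJ)/def2-SVP in the gas phase that comes to 1.7 kcal/mol. Then comes a reaction energy in electronic energy between the separate, relaxed molecules of the two sides at B3LYP-D3(BJ)/6-31G(d)//B3LYP-D3(BJ)/def2-SVP in the gas phase that comes to 3.3 kcal/mol. The set closes with a reaction energy in electronic energy between the separate, relaxed molecules of the two sides at ωB97X-D/6-311+G(d,p)//B3LYP-D3(BJ)/def2-SVP in the gas phase that comes to 4.6 kcal/mol.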